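The groups on and next to the reacting atoms can be read off the drawing of this step: `CC[S@:4](=O)[O:6][CH2:8][C:2]#[C:9]c1cccc(OC)c1>>CC[S:4](=O)(=[O:6])[C:9](c1cccc(OC)c1)=[C:2]=[CH2:8]`.

As drawn, from left to right, this step is a [2,3] rearrangement of a propargyl sulfinate to an allenyl sulfone.

What stands on the left? The molecule is an ester of a sulfinic acid. S4 carries an ethyl group, a doubly bonded oxygen and O6, and its configuration is drawn as defined. O6 links S4 to C8, a methylene carbon. C8 is joined to C2, and C2 is triple-bonded to C9. C2 carries no group beyond these two carbon neighbours. C9 bears a phenyl ring with a methoxy group in the meta position.

What stands on the right? The product is a single molecule, an isomer of the reactant. S4 has four partners here: the ethyl group, the unlabelled oxygen, O6 and C9. Both oxygens are doubly bonded to it, and no configuration is drawn at S4. C9 bears the methoxyphenyl ring and the sulfonyl group, and it is doubly bonded to C2. C2 is doubly bonded in turn to C8, which is a terminal methylene carbon.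

Which bonds are new, and which are gone? S4 and C9 are the two ends of the chain S4, O6, C8, C2, C9. Between these ends, C9-S4 forms as a new bond. Inside the chain, C8-O6 breaks, and O6 stays on sulfur alone. O6-S4 rises to a double bond. C2-C8 rises to a double bond as well. C9-C2 goes from a triple bond to a double bond.

Both levels are run on one set of geometries, from B3LYP-D3(BJ)/def2-SVP; by reaction energy is meant the difference between the reactant and the product, each at its lowest located minimum; electronic energies in the gas phase are used throughout.

This step's reaction energy is -7.6 kcal/mol at M06-2X/def2-TZVP and -11.2 kcal/mol at ωB97M-V/def2-TZVP: the reaction energy shifts by -3.6 kcal/mol.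

Over 85 counted steps of this class, the same change of level shifts the reaction energy by -3.1 kcal/mol in the median, by -3.6 kcal/mol to -2.5 kcal/mol in eight of ten; among those counted, this step lies at the lower end of that span.

With a further step of this class in hand, take 3.1 kcal/mol off the value at M06-2X/def2-TZVP, and the result estimates that step's reaction energy at ωB97M-V/def2-TZVP, usually to within 0.6 kcal/mol, as far as that span reaches from the median; the margin tells how well the one level can stand in for the other in this class, not how accurate either is.

For this step the rule yields -7.6 kcal/mol less 3.1 kcal/mol, that is -10.7 kcal/mol, against -11.2 kcal/mol at ωB97M-V/def2-TZVP; the difference, 0.5 kcal/mol, is inside the margin; taken over unchanged, the value at M06-2X/def2-TZVP would lie 3.6 kcal/mol from the one at ωB97M-V/def2-TZVP.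

How often such an estimate holds was counted on some computed cases of the class; for further cases it may hold less often.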